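Take the step as drawn, `Fc1ccc([C:7](=[CH2:9])[N-:2][N+:5]#[C:4]c2ccccc2)cc1>>Fc1ccc([C:7]2=[N:2][N:5]=[C:4](c3ccccc3)[CH2:9]2)cc1`, and look at which groups sit on and next to the atoms that react: C4 carries a phenyl group, C9 is a methylene end with two hydrogens, and C7, right next to C9, carries a fluorophenyl group with its fluorine para to C7. As drawn, from left to right, this step is a 1,5-electrocyclisation of an N-vinyl nitrile imine.

What do you have on the left? An open chain of five non-hydrogen atoms, running C9, C7, N2, N5, C4, with a phenyl-bearing carbon at one end and the methylene at the other. Where are the formal charges? You find the negative one on N2 and the positive one on N5, so the molecule as a whole is neutral.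

And on the right? A neutral five-membered ring containing two adjacent nitrogen atoms, with no formal charges left on any atom.

Which bond is new? C4-C9 forms, and it joins the two ends of the chain. Which bond is gone? None breaks as drawn, but you do have to redraw some of them. C7-C9 drops to a single bond, and N2-C7 rises to a double bond. C4-N5, drawn triple on the left, is drawn double on the right. C9 now stands in the ring as its methylene, bonded to both C4 and C7.

The level is B3LYP-D3(BJ)/def2-SVP in the gas phase, for geometries and harmonic frequencies too; both reaction energies are taken between the reactant and the product, each at its lowest located minimum, the reactant side's energy being taken off the product side's; throughout this class one molecule becomes another. For this step the calculation gives a reaction energy of -42.4 kcal/mol in electronic energy and of -40.7 kcal/mol with zero-point energy: its correction is +1.7 kcal/mol. Every vibration keeps some energy even at absolute zero, its zero-point energy; the number of molecules stays the same, so no free motion is traded for vibration: the correction comes from vibrations that have grown stiffer or softer. Leaving the class aside and counting all 14,077 computed steps in which one molecule becomes another, none larger than 26 non-hydrogen atoms, the correction has a median of 0.0 kcal/mol, and four in five lie between -0.9 kcal/mol and +1.8 kcal/mol; for any such step of a class not counted here the electronic reaction energy stands as the estimate; margin 1.8 kcal/mol. Among 133 counted steps of this class the median correction is +1.5 kcal/mol; +1.2 kcal/mol to +1.7 kcal/mol holds four in five; this step's own correction lies at the upper end of that range. Knowing the class sharpens the estimate: add 1.5 kcal/mol to the electronic reaction energy of a further step to reach the one with zero-point energy, margin 0.3 kcal/mol (how far that range reaches from its median); both margins are on the correction between the two kinds of energy, neither on the level's own error. Worked on this step, the rule by the count of molecules keeps -42.4 kcal/mol; computed: -40.7 kcal/mol; 1.7 kcal/mol apart, inside the count's margin of 1.8 kcal/mol. With the class known, -42.4 kcal/mol plus 1.5 kcal/mol comes to -40.9 kcal/mol, which leaves 0.2 kcal/mol to the computed -40.7 kcal/mol, inside the class's margin of 0.3 kcal/mol; of the two the class's rule lands nearer. With the geometries unchanged, a better level, ωB97M-V/def2-TZVP, gives this step an electronic reaction energy of -52.7 kcal/mol.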